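The bonds to be made in `[CH:7]#[N+:5][NH-:4].CC(C)/[CH:2]=[CH:6]/[N+](=O)[O-]>>CC(C)[C@@H:2]1[CH:7]=[N:5][NH:4][C@H:6]1[N+](=O)[O-]` are C7-C2 and N4-C6, and none has to be broken outright.

As drawn, from left to right, this step is a 1,3-dipolar cycloaddition of a nitrile imine to an alkene.

One reactant, `[CH:7]#[N+:5][NH-:4]`, is a chain of three heavy atoms: C7 carries one hydrogen and is triply bonded to N5, which bears a formal positive charge, and N5 is singly bonded to N4, which carries one hydrogen and a formal negative charge. The other reactant, `CC(C)/[CH:2]=[CH:6]/[N+](=O)[O-]`, has a double bond between C2 and C6; C2 carries one hydrogen and an isopropyl group, C6 carries one hydrogen and a nitro group, and these two groups stand trans across the double bond as drawn. Of the two alkene carbons, the isopropyl-bearing C2 takes C7 and the nitro-bearing C6 takes N4. In the product, `CC(C)[C@@H:2]1[CH:7]=[N:5][NH:4][C@H:6]1[N+](=O)[O-]`, these five atoms make up a five-membered ring, a pyrazoline. C2-C6 drops to a single bond. C7-N5, a triple bond on the left, is a double bond on the right. The formal charges on N5 and N4 are gone. C2 and C6 are drawn as stereocentres, each with a defined configuration.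

Reaction energies are differences between the separate, relaxed molecules of the two sides; both levels are run on one set of geometries, from B3LYP-D3(BJ)/def2-SVP; electronic energies in the gas phase are used throughout.

At B3LYP-D3(BJ)/def2-SVP this step's reaction energy is -66.1 kcal/mol; at B3LYP-D3(BJ)/def2-TZVP it is -58.8 kcal/mol: the reaction energy shifts by +7.3 kcal/mol.

Among the 323 steps counted for this class, the median shift is +6.8 kcal/mol and eight of ten fall between +5.8 kcal/mol and +9.1 kcal/mol; this step is among those counted and lies inside that span.

Given a further step of the class, the class's rule gives its reaction energy at B3LYP-D3(BJ)/def2-TZVP as the one at B3LYP-D3(BJ)/def2-SVP plus 6.8 kcal/mol, usually to within 2.3 kcal/mol, as far as that span reaches from the median; such a margin covers the move from one level to the other and says nothing of the error left at the second.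

Applied to this step, the rule turns -66.1 kcal/mol into -59.3 kcal/mol (plus 6.8 kcal/mol); the value computed at B3LYP-D3(BJ)/def2-TZVP is -58.8 kcal/mol, a gap of 0.5 kcal/mol, inside the margin.

How often such an estimate holds was counted on some computed cases of the class; for further cases it may hold less often.

On the same geometries the more reliable ωB97M-V/def2-TZVP gives this step a reaction energy of -71.3 kcal/mol.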